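In `C[N:5]([C:6](C(F)(F)F)=[O:4])[Si:8](C)(C)C>>C/[N:5]=[C:6](\C(F)(F)F)[O:4][Si:8](C)(C)C`, the bond to be made is Si8-O4 and the bond to be broken is Si8-N5. As drawn, from left to right, this step is a 1,3-shift of a silyl group from nitrogen to oxygen. The reactant is a trifluoroacetamide whose nitrogen, N5, is bonded to three atoms: a methyl carbon, the carbonyl carbon C6 and the silicon Si8. C6 holds a trifluoromethyl group and is double-bonded to O4, which has no further partner in this structure. Si8 bears three methyl groups, and this trimethylsilyl group is the unit that changes its point of attachment. The product is a trimethylsilyl imidate, an isomer of the reactant. In it, O4 is bonded to C6 and to Si8, and N5 is bonded to its methyl carbon and to C6. N5-C6 rises to a double bond, and C6-O4 drops to a single bond. The drawing fixes the configuration at this double bond: the methyl group on N5 and the trifluoromethyl group on C6 lie on the same side of N5-C6, and the silyloxy group on C6 lies on the opposite side. By reaction energy is meant the difference between the reactant and the product, each at its lowest located minimum; the energies are electronic, in the gas phase; the two levels differ in how the energy is computed, not in the structures: the geometries are those of B3LYP-D3(BJ)/def2-SVP. This step's reaction energy reads 1.4 kcal/mol at M06-2X/def2-TZVP and 2.1 kcal/mol at ωB97M-V/def2-TZVP; that is a shift of +0.7 kcal/mol. For this class (198 counted steps), the median shift is +0.9 kcal/mol and eight of ten fall between +0.5 kcal/mol and +1.4 kcal/mol; this step is among those counted and lies inside that span. For a further step in this class, its reaction energy at M06-2X/def2-TZVP plus 0.9 kcal/mol stands for the one at ωB97M-V/def2-TZVP; 0.5 kcal/mol is the margin, as far as that span reaches from the median; what the margin covers is the shift's spread among the counted steps, not the error of either level. On this step: 1.4 kcal/mol plus 0.9 kcal/mol gives 2.3 kcal/mol, where ωB97M-V/def2-TZVP gives 2.1 kcal/mol, a gap of 0.2 kcal/mol, inside the margin.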